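The formyl member: `N#CC[N:4]=[N+:1]=[N-:9].C[C:7](C)=[CH:6]C=O>>C[C:7]1(C)[N:4](CC#N)[N:1]=[N:9][C@H:6]1C=O`. The methoxycarbonyl member: `N#CC[N:4]=[N+:1]=[N-:9].COC(=O)[CH:6]=[C:7](C)C>>COC(=O)[C@@H:6]1[N:9]=[N:1][N:4](CC#N)[C:7]1(C)C`. One class holds both reactions shown: taken from left to right as drawn, either one is a 1,3-dipolar cycloaddition of an azide to an alkene.

The azide is the same on the left-hand side of both reactions, `N#CC[N:4]=[N+:1]=[N-:9]`: a chain N4, N1, N9 with a cyanomethyl group on N4. Beside it stands an alkene with a double bond C7-C6, two methyl groups on C7 and a hydrogen on C6, `C[C:7](C)=[CH:6]C=O` in the formyl member and `COC(=O)[CH:6]=[C:7](C)C` in the methoxycarbonyl member. On the right-hand side of each reaction stands a single molecule, `C[C:7]1(C)[C@H:6](C=O)[N:9]=[N:1][N:4]1CC#N` in the formyl member and `COC(=O)[C@@H:6]1[N:9]=[N:1][N:4](CC#N)[C:7]1(C)C` in the methoxycarbonyl member, with a ring of five atoms: C7, N4, N1, N9 and C6. That ring has two bonds the left-hand side lacks: N4-C7 forms and N9-C6 forms. No bond is lost outright. C7-C6 drops to a single bond, N4-N1 drops to a single bond, and the plus and minus charges drawn on N1 and N9 are gone. The one group that is changed stands on C6: a formyl group in the formyl member, a methoxycarbonyl group in the methoxycarbonyl member. On the left-hand side it sits on an alkene carbon; on the right-hand side it sits on the ring carbon bonded to N9. On both sides it sits directly on an atom whose bonds change, and next to C7.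

Lower means further towards the negative; at 1.0 kcal/mol or less apart, two reaction energies are too close to call; the level B3LYP-D3(BJ)/def2-SVP and electronic energy are common to the four reaction energies; the structures of reactants and products were optimised once, in the gas phase, and both media use them; right-hand side less left-hand side, taken between the separate, relaxed molecules of the two sides: that is either member's reaction energy. In the gas phase the formyl member shows a reaction energy of -24.2 kcal/mol, the methoxycarbonyl member one of -24.5 kcal/mol: too close to call, the difference being 0.3 kcal/mol. In a conductor-like polarizable continuum model of toluene, -24.0 kcal/mol is computed as the reaction energy of the formyl member, -25.4 kcal/mol as that of the methoxycarbonyl member: a difference of 1.4 kcal/mol, and the methoxycarbonyl member lies lower. The difference, the methoxycarbonyl member's reaction energy less the formyl member's, is itself a reaction energy: that of a formal exchange, the methoxycarbonyl member's reaction run forwards and the formyl member's run backwards. The step from the gas phase to the conductor-like model of toluene changes the reaction energy of the formyl member by +0.2 kcal/mol and that of the methoxycarbonyl member by -0.9 kcal/mol; that takes the difference from -0.3 kcal/mol to -1.4 kcal/mol: a change of 1.1 kcal/mol. Within the class (837 counted pairs from 758 reactions), 0.3 kcal/mol is the median size of a difference's change, 0.5 kcal/mol that of a reaction energy's shift; in eight pairs out of ten the change is 0.7 kcal/mol or less; 574 pairs can be ranked in the gas phase, and in the conductor-like model of toluene the ranking is unchanged in 541, reversed in none and lost, as too close, in 33; the pairs counted for the class include this pair. Given a further pair from this class, the difference in the gas phase is kept as the estimate in the conductor-like model of toluene, with 0.7 kcal/mol either way covering eight cases out of ten; the lower member stays the lower in 541 of 574 pairs that can be ranked; for a single reaction energy the median shift is 0.5 kcal/mol: above a difference's 0.3 kcal/mol, yet under twice that; what is measured is the change of medium, not the error of the continuum model. In this pair the difference changes by 1.1 kcal/mol, outside the rule's 0.7 kcal/mol; no ranking can be given in the gas phase; in the conductor-like model of toluene the methoxycarbonyl member is the lower.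

How often such an estimate holds was counted on some computed cases of the class; for further cases it may hold less often.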